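`O=[C:3]([O:5][CH2:6][CH3:4])[CH2:1]O`

Let us start with the ring, class. Count round it with me: H1, C1, C3, O5, C6, C4, and back to H1. That makes six atoms, and every bond that forms or breaks in this step lies on that ring.

The starting molecule is `O=[C:3]([O:5][CH2:6][CH3:4])[CH2:1]O`. You can read it as an ethyl ester. C3 is the carbonyl carbon, O5 is the ester oxygen, C6 is the methylene carbon of the ethyl group and C4 is its terminal methyl carbon. On the other side of C3 sits C1, which bears a hydroxyl group and the hydrogen H1.

What comes out? Two fragments: `[CH4:4]`, which is methane, and `[O-][C:3]([O+:5]=[CH2:6])=[CH:1]O`, drawn with a positive formal charge on O5 and a negative one on the former carbonyl oxygen.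

Now compare the two sides bond by bond. C4-H1 forms. C4-C6 breaks. C1-H1 breaks. In the drawing, C6-O5 rises to a double bond, and C3-C1 rises to a double bond as well, while the bond from C3 to the carbonyl oxygen drops to a single bond. The methyl group leaves its carbon neighbour and picks up a hydrogen from across the ring.

Here are the questions you carry along the path. How high is the barrier? Where on the path does the transition state lie? And how do the making of the new bond at C4 and the breaking of the old one at C4 stand against each other at the top?

Two conventions, each said once. On the bonds, by bond order is meant the Wiberg bond order in the IAO basis, by charge the IAO charge. On the energies, energies are given in electronic energy at B3LYP-D3(BJ)/def2-SVP in the gas phase, unless something else is named, and a barrier is counted from the minimum at the reactant end of the path.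

Start near the reactant end and keep your eye on the three distances around H1 and C4. At this level, 26% into the stretch of the path in which the bonds change, the energy at B3LYP-D3(BJ)/def2-SVP stands at 72.8 kcal/mol; C4-H1 is 1.81 Å long (bond order 0.07), C4-C6 is 2.05 Å long (0.87), C1-H1 is 1.11 Å long (0.80).

Where does the top come? The calculation places it clearly: the transition state lies at 55% of the stretch of the path in which the bonds change, and the saddle point is late.

How high is it? This level of theory gives a 104.3 kcal/mol barrier in electronic energy above the minimum at the reactant end of the path at B3LYP-D3(BJ)/def2-SVP in the gas phase, and a single-point refinement on the same geometry gives a 111.5 kcal/mol barrier in electronic energy above the minimum at the reactant end of the path at ωB97M-V/def2-TZVP//B3LYP-D3(BJ)/def2-SVP in the gas phase.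

What about the two bonds at C4 up there? According to the computed bond orders, at the transition state, C4-C6 and C4-H1 are about equally far along.

You can also ask where each of the three bonds passes its midpoint. By the calculation, C1-H1 reaches half of its change at 48% of the stretch of the path in which the bonds change, C4-C6 reaches half of its change at 50% of that stretch, and C4-H1 reaches half of its change at 51% of that stretch.

Does the path pause anywhere, with an intermediate between the two ends? In this model, the path runs in one stage.

Finally, walk on to the product end. Look at the methane fragment, at its distance from C6, and at how H1 stands to C1. At this level, 99% into the stretch of the path in which the bonds change, the energy at B3LYP-D3(BJ)/def2-SVP stands at 87.7 kcal/mol; C4-H1 is 1.10 Å long (bond order 0.91), C4-C6 is 2.58 Å long (0.06), C1-H1 is 2.06 Å long (0.04).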